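`C/[CH:2]=[N+:8](/C)[O-:7].CO/[CH:3]=[CH:4]/C>>CO[C@H:3]1[C@H:2](C)[N:8](C)[O:7][C@@H:4]1C`

`C/[CH:2]=[N+:8](/C)[O-:7].C/[CH:4]=[CH:3]/C(F)(F)F>>C[C@@H:2]1[N:8](C)[O:7][C@H:4](C)[C@H:3]1C(F)(F)F`

The two reactions drawn here belong to one class: read from left to right, each is a 1,3-dipolar cycloaddition of a nitrone to an alkene.

Start with what stays the same in both reactions: the nitrone. Its carbon C2 carries a methyl group and one hydrogen, and it is double-bonded to N8, which carries a second methyl group and the oxygen O7; N8 is drawn with a positive charge and O7 with a negative one. The partner in the methoxy member and in the trifluoromethyl member is an open-chain alkene with the double bond C3-C4, and C4 carries a methyl group in each. Two bonds form when nitrone and alkene meet: C2-C3 and O7-C4. No bond breaks in the drawing. C2-N8 drops to a single bond, and C3-C4 drops to a single bond. The one group that changes sits on C3: the methoxy member has a methoxy group there, joined through its oxygen, and the trifluoromethyl member has a trifluoromethyl group there, joined through its carbon. C3 is one end of the new bond C2-C3: the changed group stands right on a reacting atom. Each product is a saturated ring of five atoms, running C2, C3, C4, O7, N8, with the charges gone. It carries methyl groups on C2, N8 and C4 and the changed group on C3.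

For either member a barrier is the height above the separated molecules; every barrier below is computed at B3LYP-D3(BJ)/def2-SVP in the gas phase; both kinds of energy rest on the geometries computed at B3LYP-D3(BJ)/def2-SVP, and the harmonic frequencies are computed there too; no lower barrier is named where the two lie within 1.0 kcal/mol; for the free energies every molecule counts as an ideal gas at 1 atm and 298.15 K; from two separated molecules a barrier in free energy also counts the free motion that is lost when the two move as one at the saddle point, which the electronic energy leaves out. In electronic energy, the methoxy member has a barrier of 13.4 kcal/mol and the trifluoromethyl member one of 4.8 kcal/mol, a gap of 8.6 kcal/mol with the trifluoromethyl member as the lower. In free energy the calculation gives 27.4 kcal/mol for the methoxy member and 20.4 kcal/mol for the trifluoromethyl member, a gap of 7.0 kcal/mol with the trifluoromethyl member as the lower. From electronic energy to free energy the methoxy member's barrier moves by +14.0 kcal/mol and the trifluoromethyl member's by +15.6 kcal/mol; the trifluoromethyl member's barrier less the methoxy member's makes a gap of -8.6 kcal/mol before the change and of -7.0 kcal/mol after, a move of 1.6 kcal/mol. With 211 pairs of 286 reactions of this class counted, by size, the median move is 14.6 kcal/mol for a barrier and 0.5 kcal/mol for a gap, and eight gaps of ten move by 0.8 kcal/mol or less; of the 136 pairs whose gap is called in electronic energy, the order in free energy is the same in 116, the reverse in none and too close to call in 20; this pair is one of those counted. With a further pair of the class in view, the estimate of the gap in free energy is the gap in electronic energy, to within 0.8 kcal/mol in eight cases of ten; against a gap's 0.5 kcal/mol, a barrier's own median move is 14.6 kcal/mol: twice as much or more; how true the harmonic treatment is lies outside these numbers. With 1.6 kcal/mol, the move of this pair's gap lies beyond the allowance of 0.8 kcal/mol; the order of the two holds, with the trifluoromethyl member the lower in electronic energy as in free energy.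

How often such an estimate holds was counted on some computed cases of the class; for further cases it may hold less often.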